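`C[C:5](=[N+:6]=[N-:2])/[C:1](C)=[N:7]/N`

I start with the ring of atoms in which the bonds change. At the saddle point the reacting atoms form a ring of five atoms: N7, C1, C5, N6 and N2. I want to see where that ring comes from.

The reactant is `C[C:5](=[N+:6]=[N-:2])/[C:1](C)=[N:7]/N`. I walk along the chain. C5 carries a methyl group and the diazo unit, N6 with a formal positive charge and terminal N2 with a formal negative charge. C5 is joined to C1. C1 carries a second methyl group and is doubly bonded to N7. N7 carries an amino group. That makes five atoms in a row, with N2 at one end and N7 at the other.

The product is `C[c:5]1[n:6][n:2][n:7](N)[c:1]1C`. Here N2 is bonded to N7, so the chain has closed on itself. N7-N2 forms. No bond breaks as drawn. The amino group is still on N7, and both methyl groups are still on their carbons. I take the step as a ring closure within one molecule.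

The saddle point and the minima on both sides of it were optimised at B3LYP-D3(BJ)/def2-SVP. The other two levels are single points on those geometries.

Now my questions. How high is the barrier at the geometry's own level? What does each of the other two levels give for it? What does the reaction energy come to at each level? By how much does each change of level move the barrier?

I fix the convention before any energy: what follows is electronic energy at B3LYP-D3(BJ)/def2-SVP in the gas phase wherever nothing else is named, with each barrier counted from the minimum at the reactant end of the path.

Barriers come next in my plan. The calculation gives that on the geometries optimised at B3LYP-D3(BJ)/def2-SVP, the saddle point's and those of the minima on both sides, the barrier in electronic energy above the minimum at the reactant end of the path in the gas phase comes to 12.9 kcal/mol at M06-2X/def2-TZVP, 10.0 kcal/mol at ωB97M-V/def2-TZVP and 8.4 kcal/mol at B3LYP-D3(BJ)/def2-SVP.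

Then I turn to the reaction energies, one level at a time. For the ring closure the calculation gives a reaction energy of -22.8 kcal/mol in electronic energy between the minima at the two ends of the path at B3LYP-D3(BJ)/def2-SVP in the gas phase. The next level gives a reaction energy of -24.6 kcal/mol in electronic energy between the minima at the two ends of the path at M06-2X/def2-TZVP//B3LYP-D3(BJ)/def2-SVP in the gas phase. The third level gives a reaction energy of -27.4 kcal/mol in electronic energy between the minima at the two ends of the path at ωB97M-V/def2-TZVP//B3LYP-D3(BJ)/def2-SVP in the gas phase.

The shifts against the geometry's own level remain. By the calculation, going from B3LYP-D3(BJ)/def2-SVP to M06-2X/def2-TZVP//B3LYP-D3(BJ)/def2-SVP, in electronic energy in the gas phase, raises the barrier, counted from the minimum at the reactant end of the path, by 4.5 kcal/mol. Likewise, going from B3LYP-D3(BJ)/def2-SVP to ωB97M-V/def2-TZVP//B3LYP-D3(BJ)/def2-SVP, in electronic energy in the gas phase, raises the barrier, counted from the minimum at the reactant end of the path, by 1.6 kcal/mol.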